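What has to be known first is what joins what: `Br[c:1]1o[cH:5][cH:4][cH:8]1.N#Cc1cccc([CH:2]=[O:3])c1>>N#Cc1cccc([C@@H:2]2[C@:1]3(Br)O[C@@H:5]([CH:4]=[CH:8]3)[O:3]2)c1`. The forecaster thought at once that this furan ring would be a reluctant diene, and that the carbonyl group of the aldehyde would be a poor dienophile with no catalyst at hand.

As drawn, from left to right, this step is a hetero-Diels-Alder reaction of a diene with a heterodienophile. Partner A is `Br[c:1]1[cH:8][cH:4][cH:5]o1`, which bears C1, C4, C5 and C8, and partner B is `N#Cc1cccc([CH:2]=[O:3])c1`, which bears C2 and O3.

Which bonds have to change? Two bonds form: C1, the ring carbon bearing bromine, bonds to the carbonyl carbon C2, and C5, the other carbon beside the ring oxygen, bonds to the carbonyl oxygen O3. C8-C4 rises to a double bond, C1-C8 and C4-C5 each drop to a single bond, and C2-O3 drops to a single bond. The old ring oxygen becomes a bridge across the new bicycle.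

What would the climb cost? The forecaster reasoned that the cyano group should help by making the carbonyl carbon more electrophilic. It reasoned that the lack of any catalyst in the gas phase should still weigh heavily on the barrier.

How would the two new bonds share the work? The forecaster expected C1-C2 to be the better advanced, since it joins a nucleophilic ring carbon to an electrophilic carbonyl carbon. It expected C5-O3 to trail and stay long, since the carbonyl oxygen should be the less willing partner. The forecaster reasoned that giving up the stabilisation of the ring should leave the overall energy change near neutral or slightly uphill, and that the transition state should therefore be central.

Now the saddle point itself. The calculation locates one with a single imaginary frequency of 575i cm-1. At this point the reacting atoms form a ring of six atoms, and the path is exo. The path runs in one stage, and along the path C1-C2 and C5-O3 change together.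

Where does the new carbon-carbon bond stand? The path ends with C1-C2 measuring 1.59 Å at the product end of the path, and the saddle point has C1-C2 measuring 1.99 Å at the transition state. The forecast of 2.05 Å for C1-C2 was 0.06 Å too long, which counts as a hit.

And the carbon-oxygen bond that closes the ring? Its final value is C5-O3 measuring 1.45 Å at the product end of the path, and the saddle point has C5-O3 measuring 1.87 Å at the transition state. As for this second distance, the forecast of 2.35 Å for C5-O3 was 0.48 Å too long.

What does the motion across the saddle involve? Of the stretching of the two forming bonds in the imaginary mode, C1-C2 makes up 57%.

How far have the bonds come? By bond order is meant the Wiberg bond order in the IAO basis, by charge the IAO charge, at B3LYP-D3(BJ)/def2-SVP. Inside the old ring the optimised structure has a C8-C4 bond order of 1.65 at the transition state, a C1-C8 bond order of 1.18 and a C4-C5 bond order of 1.19. The carbonyl group has a C2-O3 bond order of 1.31. Of the new bonds, the bond order of C5-O3 at the transition state, 0.46, is smaller than that of C1-C2, 0.52. In terms of progress, C1-C2 stands at 57% of its change in bond order at the transition state, and C5-O3 stands at 50% of its change in bond order. On average the two forming bonds stand at 54% of their change in bond order. The blind forecast that the transition state would be central holds: the saddle point is central.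

Does charge pass between the partners? Partner A has given up 0.26 e of charge at the transition state, and partner B has taken up 0.26 e of charge at the transition state. Atom by atom, C5 carries 0.03 e on C5 at the reactant end of the path and then 0.20 e on C5 at the transition state. C2 carries 0.25 e on C2 at the reactant end of the path and then 0.11 e on C2 at the transition state.

What remains is the price. Unless something else is named, an energy here is an electronic energy at ωB97M-V/def2-TZVP on geometries from B3LYP-D3(BJ)/def2-SVP in the gas phase and a barrier is counted from the separated molecules. Bringing the furan partner into its saddle-point shape takes an electronic distortion energy of partner A of 31.7 kcal/mol at B3LYP-D3(BJ)/def2-SVP in the gas phase. The aldehyde partner needs an electronic distortion energy of partner B of 16.9 kcal/mol at B3LYP-D3(BJ)/def2-SVP in the gas phase. Between the two stands an electronic interaction energy of -26.0 kcal/mol between the two distorted partners at the transition state at B3LYP-D3(BJ)/def2-SVP in the gas phase. The 31.7 kcal/mol of electronic energy to distort partner A, the 16.9 kcal/mol of electronic energy to distort partner B and the electronic interaction energy of -26.0 kcal/mol between them add up to the barrier of 22.6 kcal/mol in electronic energy above the separated molecules at B3LYP-D3(BJ)/def2-SVP in the gas phase.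

How high, finally, is the climb? The computed answer is a barrier of 23.5 kcal/mol above the separated molecules, in electronic energy at ωB97M-V/def2-TZVP//B3LYP-D3(BJ)/def2-SVP in the gas phase. The blind forecast of 32.0 kcal/mol for the barrier in electronic energy above the separated molecules at ωB97M-V/def2-TZVP//B3LYP-D3(BJ)/def2-SVP in the gas phase was 8.5 kcal/mol too high.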